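`C[N-:2][N+:5]#[C:9]C(F)(F)F.C[C:1](C)=[CH:7][N+](=O)[O-]>>C[N:2]1[N:5]=[C:9](C(F)(F)F)[C@@H:7]([N+](=O)[O-])[C:1]1(C)C`

`C[N-:2][N+:5]#[C:9]C(F)(F)F.COC[CH:7]=[C:1](C)C>>COC[C@@H:7]1[C:9](C(F)(F)F)=[N:5][N:2](C)[C:1]1(C)C`

The two reactions shown share their class: either one, taken from left to right as drawn, is a 1,3-dipolar cycloaddition of a nitrile imine to an alkene.

One group separates the two reactions: C7 bears a nitro group in the nitro member and a methoxymethyl group in the methoxymethyl member. The left-hand side of each reaction holds two molecules. One of them is the same in both members: the nitrile imine, a chain of N2, N5 and C9 with a methyl group on N2 and a trifluoromethyl group on C9. In it, N2 carries a negative formal charge, N5 a positive one, and N5 is joined to C9 by a triple bond. The other molecule is an alkene, with C1 and C7 joined by a double bond, two methyl groups on C1, and one hydrogen and the varied group on C7. The right-hand side of each reaction is a single molecule with a five-membered ring of N2, N5, C9, C7 and C1. Two bonds are new there: C9-C7 and N2-C1. The double bond C7-C1 drops to a single bond, the triple bond C9-N5 is a double bond on the right-hand side, and the formal charges on N2 and N5 are gone. On both sides the varied group stands on C7, an atom whose bonds change. The nitrogen of the nitro group is bonded directly to C7; in the methoxymethyl group a methylene carbon is bonded to C7, and the oxygen lies one atom further off.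

Neither the kind of energy nor the medium changes: each number is an electronic reaction energy in the gas phase; two reaction energies within 1.0 kcal/mol of each other are too close to call; otherwise the more negative one is named as the lower; one definition serves both members: right-hand side less left-hand side, taken between the separate, relaxed molecules of the two sides; structures are not part of the comparison: reactants and products are those optimised at B3LYP-D3(BJ)/def2-SVP for both levels. The nitro member's reaction energy at M06-2X/def2-TZVP amounts to -67.9 kcal/mol, the methoxymethyl member's to -73.1 kcal/mol; the difference comes to 5.2 kcal/mol, and the lower value belongs to the methoxymethyl member. For the reaction energy at ωB97M-V/def2-TZVP the calculation returns -72.0 kcal/mol for the nitro member and -76.6 kcal/mol for the methoxymethyl member; the two differ by 4.6 kcal/mol, with the methoxymethyl member the lower. The difference, the methoxymethyl member's reaction energy less the nitro member's, is itself a reaction energy: that of a formal exchange, the methoxymethyl member's reaction run forwards and the nitro member's run backwards. From M06-2X/def2-TZVP to ωB97M-V/def2-TZVP, -4.1 kcal/mol is the shift of the nitro member's reaction energy and -3.5 kcal/mol that of the methoxymethyl member's; that takes the difference from -5.2 kcal/mol to -4.6 kcal/mol: a change of 0.6 kcal/mol. In this class, where 178 pairs of 213 reactions are counted, signs aside, the median is 3.4 kcal/mol for a reaction energy's shift and 0.2 kcal/mol for a difference's change, and 0.5 kcal/mol bounds the change in eight pairs out of ten; ranking is possible at M06-2X/def2-TZVP for 120 pairs: at ωB97M-V/def2-TZVP the ranking comes out the same in 114, opposite in none, too close to call in 6; this pair was itself counted for the class. For a pair of the class that was not counted, the difference at M06-2X/def2-TZVP serves as the estimate at ωB97M-V/def2-TZVP, to within 0.5 kcal/mol eight times out of ten; the lower member stays the lower in 114 of 120 pairs that can be ranked; one reaction energy alone shifts by 3.4 kcal/mol in the median, at least double the 0.2 kcal/mol of a difference; the 0.5 kcal/mol reflects how the differences scatter, not how accurate either level is. The rule, applied to this pair, misses by 0.6 kcal/mol, outside the 0.5 kcal/mol allowed; and the methoxymethyl member keeps the lower reaction energy from M06-2X/def2-TZVP to ωB97M-V/def2-TZVP.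

How often such an estimate holds was counted on some computed cases of the class; for further cases it may hold less often.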